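Start with the bonds in `COC(OC)/[C:8](C)=[S+:2]/[O-:7].CC(=O)[C:6]#[CH:4]>>COC(OC)[C@:8]1(C)[S:2][O:7][C:6](C(C)=O)=[CH:4]1`. Two new bonds have to form, C8-C4 and O7-C6. C8-S2 drops to a single bond, and C4-C6 drops to a double bond. Which ring closes? Walk round it: C8, S2, O7, C6, C4 and back to C8, a ring of five atoms. C8 brings its methyl and dimethoxymethyl groups along, C6 brings the acetyl group, and C4 keeps its hydrogen. The formal charges on S2 and O7 are gone in the product. The step drawn here, read from left to right, is a 1,3-dipolar cycloaddition of a sulfine (a thiocarbonyl oxide) to an alkyne.

So what do you want to know about this step? How high is its barrier? And when you say "the barrier", which number do you mean, when one saddle point can be quoted at several levels of theory? Let us fix the convention: the level is ωB97M-V/def2-TZVP//B3LYP-D3(BJ)/def2-SVP in the gas phase and the energies are given in electronic energy, unless something else is named; a barrier is counted from the separated molecules. Here the calculation finds a barrier in electronic energy above the separated molecules at ωB97M-V/def2-TZVP//B3LYP-D3(BJ)/def2-SVP in the gas phase that comes to 18.0 kcal/mol.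

Now hold the structures still and swap the method used for the energy. What becomes of the number? With the saddle point and the minima on both sides kept as optimised at B3LYP-D3(BJ)/def2-SVP, the barrier in electronic energy above the separated molecules in the gas phase comes to 6.7 kcal/mol at B3LYP-D3(BJ)/def2-SVP, 9.1 kcal/mol at M06-2X/6-31G(d), 18.0 kcal/mol at M06-2X/def2-TZVP and 18.0 kcal/mol at ωB97M-V/def2-TZVP. Take the level of the geometries as your reference and read off the shifts one at a time. Going from B3LYP-D3(BJ)/def2-SVP to M06-2X/6-31G(d)//B3LYP-D3(BJ)/def2-SVP, in electronic energy in the gas phase, raises the barrier, counted from the separated molecules, by 2.4 kcal/mol. What about the next entry along the line? Going from B3LYP-D3(BJ)/def2-SVP to M06-2X/def2-TZVP//B3LYP-D3(BJ)/def2-SVP, in electronic energy in the gas phase, raises the barrier, counted from the separated molecules, by 11.2 kcal/mol.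

Where does the step lead, then? You arrive at `COC(OC)[C@@]1(C)C=C(C(C)=O)OS1`, and you can ask how the two ends of the path compare. The same step shows a reaction energy in electronic energy between the minima at the two ends of the path at B3LYP-D3(BJ)/def2-SVP in the gas phase that comes to -56.6 kcal/mol. The step ends with a reaction energy in electronic energy between the minima at the two ends of the path at ωB97M-V/def2-TZVP//B3LYP-D3(BJ)/def2-SVP in the gas phase that comes to -47.8 kcal/mol.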